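Start with the groups on the reacting atoms. The first molecule, `C[C:9]#[N+:1][S-:6]`, is a short open chain: C9 carries a methyl group and a triple bond to N1, N1 stands in the middle with a formal positive charge, and S6 ends the chain with a formal negative charge. The second molecule, `CC(=O)O[C:2]1=[CH:8]CCC1`, is a ring of five carbons. Its double bond joins C2 and C8. C2 bears the acetoxy group through an oxygen and is tied to one ring methylene, while C8 bears one hydrogen and is tied to another.

Which atoms can meet? Each end of the chain, C9 and S6, has to find one end of the double bond, and that leaves two ways of joining. In the acetoxy-bearing carbon at carbon path, `C[C:9]#[N+:1][S-:6].CC(=O)O[C:2]1=[CH:8]CCC1>>CC(=O)O[C@@:2]12CCC[C@@H:8]1[S:6][N:1]=[C:9]2C`, C9-C2 forms and S6-C8 forms. In the acetoxy-bearing carbon at sulfur path, `C[C:9]#[N+:1][S-:6].CC(=O)O[C:2]1=[CH:8]CCC1>>CC(=O)O[C@@:2]12CCC[C@@H:8]1[C:9](C)=[N:1][S:6]2`, C9-C8 forms and S6-C2 forms. Two bonds form in each. On both paths C2-C8 drops to a single bond, and C9-N1, drawn triple in the reactant, is drawn double in the product. Both products keep the acetoxy group on C2 and the methyl group on C9; they differ in which of C9 and S6 stands next to C2.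

Which pairing should the structures favour? The forecaster reasoned that the oxygen on C2 would push electron density onto C8. It reasoned that the filled orbital of the double bond would therefore be largest at C8. The forecaster thought that the empty orbital of the chain would be concentrated on C9. The best overlap should then pair C9 with C8 and leave S6 to bond to C2. The forecaster argued that the long bond to sulfur would suit the substituted C2 and that a short bond from the methyl-bearing C9 would suit it poorly. The forecaster expected that the acetoxy-bearing carbon at sulfur path would have the lower barrier. The level is ωB97M-V/def2-TZVP//B3LYP-D3(BJ)/def2-SVP in the gas phase and the energies are given in electronic energy, unless something else is named; a barrier is counted from the separated molecules. The blind forecast that the acetoxy-bearing carbon at sulfur path would have the lower barrier does not hold: the barrier in electronic energy above the separated molecules at ωB97M-V/def2-TZVP//B3LYP-D3(BJ)/def2-SVP in the gas phase on the acetoxy-bearing carbon at carbon path, 11.9 kcal/mol, and that on the acetoxy-bearing carbon at sulfur path, 11.8 kcal/mol, are about the same.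

How far have the new bonds come at each saddle point? The charges are IAO charges and the bond orders are of Wiberg's kind, in the IAO basis, at B3LYP-D3(BJ)/def2-SVP. On the path that puts C9 on C2, C9-C2 has covered 29% of the way to its product bond order at the transition state of the acetoxy-bearing carbon at carbon path, and S6-C8 has covered 31% of the way to its product bond order. At the transition state of the acetoxy-bearing carbon at carbon path, S6-C8 and C9-C2 are about equally far along. On the path that puts C9 on C8 and S6 on C2, C9-C8 has covered 34% of the way to its product bond order at the transition state of the acetoxy-bearing carbon at sulfur path, and S6-C2 has covered 24% of the way to its product bond order. For the position of the saddle points along the way, the transition state is early in both paths.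

How far apart do the two barriers lie? The barrier in electronic energy above the separated molecules at ωB97M-V/def2-TZVP//B3LYP-D3(BJ)/def2-SVP in the gas phase of the acetoxy-bearing carbon at sulfur path and that of the acetoxy-bearing carbon at carbon path lie 0.1 kcal/mol apart, which counts as about the same. The acetoxy-bearing carbon at sulfur path and the acetoxy-bearing carbon at carbon path lie too close to name a winner.

The charges at the two saddle points are the next question. At the ends of the chain, the charge on C9 at the transition state of the acetoxy-bearing carbon at sulfur path, 0.16 e, is more positive than that at the transition state of the acetoxy-bearing carbon at carbon path, 0.11 e, and the charge on S6 at the transition state of the acetoxy-bearing carbon at sulfur path, -0.09 e, is more negative than that at the transition state of the acetoxy-bearing carbon at carbon path, 0.02 e. The two ring carbons come next, with C2 with a charge of 0.13 e at the transition state of the acetoxy-bearing carbon at carbon path and C8 with a charge of -0.14 e. Beside these stand C2 with a charge of 0.20 e at the transition state of the acetoxy-bearing carbon at sulfur path and C8 with a charge of -0.21 e.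

What of the two products? The reaction energy in electronic energy between the separate, relaxed molecules of the two sides at ωB97M-V/def2-TZVP//B3LYP-D3(BJ)/def2-SVP in the gas phase on the acetoxy-bearing carbon at carbon path, -52.4 kcal/mol, is higher than that on the acetoxy-bearing carbon at sulfur path, -54.5 kcal/mol.

One further pair of barriers remains to be read. The barrier in electronic energy above the separated molecules at B3LYP-D3(BJ)/def2-SVP in the gas phase on the acetoxy-bearing carbon at carbon path, 6.5 kcal/mol, and that on the acetoxy-bearing carbon at sulfur path, 6.8 kcal/mol, are about the same.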